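Six reacting atoms make up the ring in which the bonds change at the saddle point of this step: `[NH:2]=[CH2:1].C=[CH:4][C:6](=O)[NH2:8]>>O=[C:6]=[NH:8].C=[CH:4][CH2:1][NH2:2]`. A carbon-carbon bond forms, a hydrogen-nitrogen bond forms, a carbon-carbon bond breaks, a hydrogen-nitrogen bond breaks, a carbon-nitrogen single bond becomes a double bond and a carbon-nitrogen double bond becomes a single bond: this step and the other members of its class, steps that start from two molecules, taken from a public data set and computed anew, share this pattern of bonds. Of a structure only the changing bonds, and which of them have an atom in common, decide on membership; 10 non-hydrogen atoms is the largest member's size.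

One molecule is methanimine: the methylene carbon C1 is double-bonded to N2, and N2 carries one hydrogen. The other is acrylamide, a primary amide on a vinyl group. C4 is the inner vinyl carbon: it bears one hydrogen, is double-bonded to a terminal methylene carbon and is singly bonded to the carbonyl carbon C6. C6 bears the carbonyl oxygen and the amide nitrogen N8, and N8 carries two hydrogens, one of them H8. Between the carbon atoms, C6-C4 breaks and C4-C1 forms. Between the nitrogen atoms, N8-H8 breaks and H8-N2 forms. C1-N2 drops to a single bond, and C6-N8 rises to a double bond. The products are two molecules. In isocyanic acid, C6 bears two double bonds, one to oxygen and one to N8, and N8 bears one hydrogen. In allylamine, the new C4-C1 bond links the vinyl group to a methylene carbon, and N2 is an amino nitrogen with two hydrogens.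

One level throughout, B3LYP-D3(BJ)/def2-SVP, geometries and harmonic frequencies included; 298.15 K, ideal gases at 1 atm each; in this class two molecules meet at the saddle point; each barrier is taken from the separated molecules. From electronic to Gibbs free energy a barrier adds three changes: zero-point energy, thermal enthalpy, and entropy times minus the temperature. +13.1 kcal/mol: that is the correction of this step, whose barrier is 42.9 kcal/mol in electronic energy and 56.0 kcal/mol in free energy. Two molecules become one unit at the saddle point, so free motion turns into vibration: the entropy term alone comes to +13.2 kcal/mol. In the 91 steps counted for this class the median correction is +10.5 kcal/mol, four in five from +8.4 kcal/mol to +11.7 kcal/mol; this step's correction lies over that range. On a further step of the class add 10.5 kcal/mol to the electronic barrier and keep a margin of 2.1 kcal/mol: that held in at least four of five counted steps. Here: 42.9 kcal/mol plus 10.5 kcal/mol makes 53.4 kcal/mol, against 56.0 kcal/mol computed: 2.6 kcal/mol apart, outside the margin. For steps much like this one the more reliable ωB97M-V/def2-TZVP puts the electronic barrier about 10 kcal/mol higher than B3LYP-D3(BJ)/def2-SVP does, which would make it about 53 kcal/mol for this step.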